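`C[C:4]#[N+:2][O-:1].COC[C:3]#[CH:9]>>COC[c:3]1[c:4](C)[n:2][o:1][cH:9]1`

`Fc1cccc([C:4]#[N+:2][O-:1])c1.COC[C:3]#[CH:9]>>COC[c:3]1[c:4](-c2cccc(F)c2)[n:2][o:1][cH:9]1`

As drawn, from left to right, either reaction is a 1,3-dipolar cycloaddition of a nitrile oxide to an alkyne.

What stays the same in both reactions: the alkyne partner, the labelled atoms and the bonds drawn between them. The alkyne is a terminal one, with C3 triple-bonded to C9; C9 carries the hydrogen and C3 carries a methoxymethyl group. The other partner in each case is a nitrile oxide, a three-atom chain of C4, N2 and O1: C4 is triple-bonded to N2, N2 has a formal plus charge, and O1 has a formal minus charge and is bonded to N2 alone. Two bonds form, C4-C3 and O1-C9, and they close the chain onto the alkyne. Neither reaction breaks a bond as drawn. C4-N2 and C3-C9, both triple on the left, stand as ring bonds on the right.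

The one thing changed is the group on C4. In the methyl member it is a methyl group. In the 3-fluorophenyl member it is a benzene ring bonded to C4 through one ring carbon, with a fluorine at the meta position of that ring. The change therefore sits directly on a reacting atom: C4 is the atom that takes the new bond to C3. The fluorine is further off, on an unlabelled ring carbon.

Each product is an isoxazole, a five-membered ring running O1, N2, C4, C3, C9 and back to O1. C9 keeps its hydrogen and C3 its methoxymethyl group, while C4 bears the methyl group in the methyl member and the 3-fluorophenyl group in the 3-fluorophenyl member.

A gap is called only where it is larger than 1.0 kcal/mol; for either member a barrier is the height above the separated molecules; the numbers compared are electronic energies in the gas phase; no structure is optimised anew for either level: the geometries are those of B3LYP-D3(BJ)/def2-SVP.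

At B3LYP/def2-SVP the barrier is 15.2 kcal/mol for the methyl member and 18.4 kcal/mol for the 3-fluorophenyl member; between the two lies a gap of 3.2 kcal/mol, the methyl member being the lower.

At B3LYP-D3(BJ)/def2-SVP one finds a barrier of 9.0 kcal/mol for the methyl member and of 9.8 kcal/mol for the 3-fluorophenyl member, a gap of 0.8 kcal/mol: too close to call.

The change from B3LYP/def2-SVP to B3LYP-D3(BJ)/def2-SVP moves the methyl member's barrier by -6.2 kcal/mol and the 3-fluorophenyl member's by -8.6 kcal/mol; with its sign, as the 3-fluorophenyl member's barrier less the methyl member's, the gap reads +3.2 kcal/mol and then +0.8 kcal/mol: a move of 2.4 kcal/mol.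

Among 182 counted pairs that 139 reactions of the class form, 6.2 kcal/mol is the median size of a barrier's move and 0.5 kcal/mol that of a gap's; eight of ten gaps move by 1.0 kcal/mol or less; counted over the 102 pairs whose gap is called at B3LYP/def2-SVP: the same order at B3LYP-D3(BJ)/def2-SVP in 87, the other order in none, too close to call in 15; this pair is among those counted.

Turning to a further pair of the class, carry the gap over from B3LYP/def2-SVP to B3LYP-D3(BJ)/def2-SVP unchanged and allow 1.0 kcal/mol, which covers eight cases of ten; a single barrier is another matter: its median move, 6.2 kcal/mol, is at least twice the gap's, 0.5 kcal/mol; how true either level is lies outside these numbers.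

This pair's gap moves by 2.4 kcal/mol, beyond the allowance of 1.0 kcal/mol; the methyl member has the lower barrier at B3LYP/def2-SVP; at B3LYP-D3(BJ)/def2-SVP the two are too close to call.

How often such an estimate holds was counted on some computed cases of the class; for further cases it may hold less often.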